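Student: When these two molecules meet, which bonds change, and how high is the barrier?

Tutor: Let us begin with what sits on the atoms that react, in `[CH:6]#[N+:2][NH-:3]` and `CC(C)/[CH:1]=[CH:9]/[N+](=O)[O-]`. The first structure is a chain of three atoms. C6 carries one hydrogen and a triple bond to N2. N2 bears a formal plus charge and is bonded to N3, which carries one hydrogen and a formal minus charge. The two ends of this chain are therefore C6 and N3, and each has a single hydrogen as its only substituent. In the second structure, C1 and C9 share a double bond. C1 carries an isopropyl group and C9 carries a nitro group, and as drawn these two groups stand on opposite sides of that double bond. Each of the two carbons also carries one hydrogen.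

The product shows which way round the two partners join: `CC(C)[C@@H:1]1[CH:6]=[N:2][NH:3][C@H:9]1[N+](=O)[O-]`. It is a ring of five atoms. Read round it, and C6 is bonded to C1, while N3 is bonded to C9. So the isopropyl group stands on the ring carbon next to C6, and the nitro group stands on the ring carbon next to N3. N2 still lies between C6 and N3, and C1 and C9 are still neighbours. C6 and N3 each keep their hydrogen. The formal charges on N2 and N3 are gone in the product, and the nitro group keeps its own. C1 and C9 each end up with four different substituents, and the product as drawn marks both as stereocentres.

Both new bonds form in the same step, across one saddle point. There, the reacting atoms C6, N2, N3, C9 and C1 form a ring of five atoms. Now to the height of that saddle point.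

Each number in a solvent rests on single points at the gas-phase geometries, in electronic energy at B3LYP-D3(BJ)/def2-SVP, and is set against the gas phase; the barrier is counted from the complex of the two partners; up to 0.5 kcal/mol counts as about the same. In the calculation, the step has a barrier of 8.8 kcal/mol in the gas phase. For acetonitrile, the conductor-like model lowers the barrier by 2.5 kcal/mol; SMD lowers it by 2.7 kcal/mol. For toluene, the conductor-like model lowers the barrier by 1.4 kcal/mol; SMD lowers it by 1.3 kcal/mol. Acetonitrile leaves the barrier 1.1 kcal/mol below where toluene leaves it, both in the conductor-like model. Charges are IAO charges. The labelled atoms are C6, N2 and N3 of the three-atom chain and C1 and C9 of the double bond, and at them C6-C1 and N3-C9 form, C6-N2 drops from a triple to a double bond, and C1-C9 drops to a single bond. Signs aside, the labelled atoms bear 0.19 e less charge at the transition state than at the reactant end of the path. Of every 100 steps computed alike whose labelled atoms bear over 0.10 e less charge, signs aside, at the transition state, acetonitrile in the conductor-like model lowers the barrier in 31, leaves it about the same in 35 and raises it in 34: this step is one of the 31 with the lower barrier; in SMD acetonitrile lowers this step's barrier.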